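Reactant end of the path, for my own later use: two separate molecules on the page, with no bond yet between them. The whole step as drawn: `CC(C)[N:6]=[N+:2]=[N-:7].C[C:9](C)=[CH:4]CC#N>>CC(C)[N:6]1[N:2]=[N:7][C:9](C)(C)[C@H:4]1CC#N`. As drawn, from left to right, this step is a 1,3-dipolar cycloaddition of an azide to an alkene.

Take the azide, `CC(C)[N:6]=[N+:2]=[N-:7]`. An isopropyl group is attached to N6, and the chain runs N6, N2, N7, with the formal plus charge on N2 and the formal minus charge on N7. Now the alkene, `C[C:9](C)=[CH:4]CC#N`. Its double bond is C4-C9. C9 carries two methyl groups and no hydrogen; C4 carries one hydrogen and a methylene group, and that methylene group bears the cyano group.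

Now the product, `CC(C)[N:6]1[N:2]=[N:7][C:9](C)(C)[C@H:4]1CC#N`. It has a five-membered ring made of N6, N2, N7, C9 and C4. Two bonds form: N6-C4 and N7-C9. So each end of the azide chain ends up on one carbon of the alkene, and N2, the middle atom, gets no new bond. C4-C9 drops to a single bond, and N6-N2 drops to a single bond as well. N2-N7 is drawn double on both sides of the arrow. The formal charges on N2 and N7 are gone in the product. The isopropyl group stays on N6, the two methyl groups stay on C9, and the side chain with the cyano group stays on C4, all of them outside the ring. C4 is drawn as a stereocentre in the product.

On to the numbers. For all of them, here the level is B3LYP-D3(BJ)/def2-SVP in the gas phase, energies are told in electronic energy and a barrier is measured from the complex of the two partners, save where something else is named. By bond order is meant the Wiberg bond order in the IAO basis.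

In the calculation, the atoms to watch are N6 with C4 and N7 with C9: 4% of the way along the stretch of the path in which the bonds change, the electronic energy at B3LYP-D3(BJ)/def2-SVP in the gas phase lies 14.5 kcal/mol above the complex of the two partners; N6-C4 measures 2.47 Å (bond order 0.06), N7-C9 measures 2.60 Å (0.05).

Where does the transition state lie? The transition state is reached at 46% of the stretch of the path in which the bonds change.

How high is it? The saddle point stands at a barrier of 23.9 kcal/mol at B3LYP-D3(BJ)/def2-SVP in the gas phase, in electronic energy, above the complex of the two partners. Right beside it goes a barrier of 29.2 kcal/mol at ωB97M-V/def2-TZVP//B3LYP-D3(BJ)/def2-SVP in the gas phase, in electronic energy, above the complex of the two partners.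

How far have the bond changes come at that saddle point? Judged by how far the bond changes have come at the transition state, 36% on average (under 40% early, over 60% late), the transition state is early; the per cent of the stretch says where it lies on the way, which is another measure.

The path runs in one stage.

Back to the same two pairs, N6 with C4 and N7 with C9, in the computed path: 50% of the way along the stretch of the path in which the bonds change, the electronic energy at B3LYP-D3(BJ)/def2-SVP in the gas phase lies 23.8 kcal/mol above the complex of the two partners; N6-C4 measures 2.11 Å (bond order 0.37), N7-C9 measures 2.05 Å (0.42).

From the point at 50% of that stretch the energy has 41.9 kcal/mol yet to fall to the minimum at the product end of the path. The step has a -18.1 kcal/mol reaction energy at B3LYP-D3(BJ)/def2-SVP in the gas phase, in electronic energy, between the minima at the two ends of the path.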